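Where along its path does the saddle point of this step lie, and how does that compare with other steps of its kind: `c1ccc(-c2cc[n:3][c:7]([N:8]=[N+:2]=[N-:9])c2)nc1>>c1ccc(-c2cc[n:3]3[n:9][n:2][n:8][c:7]3c2)nc1`?

Start with the bonds that have to be made and broken. No bond that the structures draw is lost outright. N3-N9 forms, and it is the one new bond of the step. C7-N8 stands on both sides and gains double-bond character. N2-N9 joins the same two atoms on both sides, and the calculation counts it as a bond whose order goes down.

The step drawn here, read from left to right, is an azide-tetrazole ring closure.

Now let us read the two molecules slowly, atom by atom. On the left stands `c1ccc(-c2cc[n:3][c:7]([N:8]=[N+:2]=[N-:9])c2)nc1`. Its central ring is a pyridine, and N3 is the nitrogen of that ring. C7 is the ring carbon right next to N3. C7 carries the azide chain, which runs from N8 through N2 to N9. As drawn, N2 bears the formal positive charge and N9 the formal negative charge, so the chain ends in a charged terminal nitrogen. N3 carries no substituent in the reactant: its two neighbours are C7 and a ring carbon bearing hydrogen.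

What else sits near the reacting atoms? The other neighbour of C7 is a ring carbon bearing hydrogen, and the carbon beyond that one carries a second pyridine ring, joined through the carbon next to its own nitrogen. That second ring stands on no reacting atom and is drawn unchanged on the right.

The chain starts at C7, and C7 is also bonded to N3. The far end of the chain, N9, can therefore reach N3, so a ring closes.

On the right stands `c1ccc(-c2cc[n:3]3[n:9][n:2][n:8][c:7]3c2)nc1`. This molecule is a fused bicycle: a five-membered ring of four nitrogens and one carbon shares an edge with a six-membered ring. As drawn, it carries no formal charges. N3 now has three bonded neighbours, and N9 has two.

How far a bond has come means the share that it has made of its change in Wiberg bond order between the path's two ends; energies are electronic, at B3LYP-D3(BJ)/def2-SVP, in the gas phase, counted from the minimum at the reactant end of the path. The step has a barrier of 20.3 kcal/mol and a reaction energy of +0.4 kcal/mol. The saddle point has N3-N9 at 1.99 Å (bond order 0.44). There the forming bond has come 36% of its way; in its class, 382 steps computed alike, the median is 36% and eight of ten lie between 23% and 39%: this step lies inside that span. These steps split at their median reaction energy, +0.9 kcal/mol: the half with the lower reaction energies has its saddle points at a median of 25%, the other half at 38%: in this class the bonds have come less far at the saddle points of the steps with the lower reaction energies; this step is of the half with the lower reaction energies. Three classes, computed alike and ordered by their median reaction energies, each with that median and, behind it, the median of how far the bonds have come at its saddle points: 120 steps of the kind a 1,3-dipolar cycloaddition of an azomethine imine to an alkene: -37.5 kcal/mol, 31%; 68 steps of the kind a [2+2] cycloaddition of two ketenes to a cyclobutane-1,3-dione: -27.8 kcal/mol, 39%; this step's own class, 382 steps: +0.9 kcal/mol, 36%. In this step's class the bonds have come within 13 points of the class's median in eight of ten or more of the steps: so much to allow for on a next step of the class; less far the lower that next step's reaction energy. B3LYP-D3(BJ)/def2-SVP puts this step's reaction energy too high: on the same geometries ωB97M-V/def2-TZVP gives -5.1 kcal/mol. In electronic energy the step is therefore downhill, not uphill. At ωB97M-V/def2-TZVP the median reaction energy for this step's class would be about -5 kcal/mol in place of +0.9 kcal/mol, so over half of the steps counted for it are downhill, not uphill.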